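Bonds to make and break in `CC(C)C[C-:3]([CH:8]=[CH2:6])[N+:4]#[C:5]C>>CC(C)C[C:3]1=[CH:8][CH2:6][C:5](C)=[N:4]1`: C5-C6 is the one new bond, and no bond is drawn as breaking. C8-C6 drops to a single bond. C3-C8 rises to a double bond. C3-N4 is drawn as a single bond on both sides. The nitrogen-carbon triple bond of the reactant is drawn as a double bond in the product, which leaves C5 with three neighbours: N4, C6 and the methyl carbon.

Now the substituents. C3 carries the formal minus charge and the isobutyl group. N4 carries the formal plus charge and is bonded to C3 and C5. C5 bears the methyl group. C8 is the inner carbon of the vinyl group on C3, and C6 is its methylene end. Read as a chain, the reactant runs C6, C8, C3, N4, C5, with C6 and C5 as the two ends. The product has no formal charges.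

The step drawn here, read from left to right, is a 1,5-electrocyclisation of a C-vinyl nitrile ylide. The product holds a five-membered ring with one nitrogen in it. Going round that ring: C3, C8, C6, C5, N4. The isobutyl group stays on C3, the methyl group on C5.

Housekeeping for these notes: energies are given in electronic energy at B3LYP-D3(BJ)/def2-SVP in the gas phase, unless something else is named, and a barrier is counted from the minimum at the reactant end of the path. Also, by bond order is meant the Wiberg bond order in the IAO basis.

Now along the path, with an eye on the gap between C5 and C6: 1% into the stretch of the path in which the bonds change, the electronic energy at B3LYP-D3(BJ)/def2-SVP in the gas phase stands at 7.5 kcal/mol above the minimum at the reactant end of the path; C5-C6 is 2.81 Å long (bond order 0.14).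

How high is the top of the climb? The calculation finds an 11.9 kcal/mol barrier in electronic energy above the minimum at the reactant end of the path at B3LYP-D3(BJ)/def2-SVP in the gas phase. Right beside it stands a 9.2 kcal/mol barrier in electronic energy above the minimum at the reactant end of the path at ωB97M-V/def2-TZVP//B3LYP-D3(BJ)/def2-SVP in the gas phase.

Where does the transition state lie? The transition state lies at 33% of the stretch of the path in which the bonds change. How far has the bond change come there? Judged by how far the bond change has come at the transition state, 25% (under 40% early, over 60% late), the transition state is early; the per cent of the stretch says where it lies on the way, which is another measure. The path has a single stage.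

Where does C5-C6 pass the midpoint of its change? C5-C6 reaches half of its change at 52% of the stretch of the path in which the bonds change.

Back to C5 and C6 once more: 99% into the stretch of the path in which the bonds change, the electronic energy at B3LYP-D3(BJ)/def2-SVP in the gas phase stands at 30.7 kcal/mol below the minimum at the reactant end of the path; C5-C6 is 1.66 Å long (bond order 0.96). The point at 99% of that stretch is not the path's end: its energy stands 12.2 kcal/mol above the minimum at the product end of the path. The step has a reaction energy of -42.9 kcal/mol in electronic energy between the minima at the two ends of the path at B3LYP-D3(BJ)/def2-SVP in the gas phase. B3LYP-D3(BJ)/def2-SVP puts this step's reaction energy too high: on the same geometries ωB97M-V/def2-TZVP gives -51.7 kcal/mol.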